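`FC(F)(F)Oc1cc[n:9][c:2]([N:5]=[N+:3]=[N-:4])c1`

Start at the reactant end of the path, with the azide as drawn and every bond still in its drawn place. The ring has six members and holds one nitrogen, N9. Its neighbour C2 carries the azide chain, which runs N5, then N3, then N4, with the formal plus charge on N3 and the formal minus charge on N4. The trifluoromethoxy group sits on the ring carbon across from N9. The whole step reads `FC(F)(F)Oc1cc[n:9][c:2]([N:5]=[N+:3]=[N-:4])c1>>FC(F)(F)Oc1cc[n:9]2[n:4][n:3][n:5][c:2]2c1`.

The step drawn here, read from left to right, is an azide-tetrazole ring closure.

On the right-hand side the open chain is gone: the product has a five-membered ring of four nitrogens and one carbon, fused to the six-membered ring. The bookkeeping is short. One bond forms, N9-N4, and it ties the end of the chain to the ring nitrogen. Nothing breaks outright. Two further bonds stay in place, and to follow them we need a yardstick.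

By bond order is meant the Wiberg bond order in the IAO basis.

On that yardstick the computed order of C2-N5 goes up and that of N3-N4 goes down.

A chemist planning around this azide has some plain questions at this stage. How high is the crossing between the two structures? Where along the stretch of bond change does the transition state stand? How far has the new bond come by then? In how many stages do the bonds change?

Now for the energies: what follows is electronic energy at B3LYP-D3(BJ)/def2-SVP in the gas phase wherever nothing else is named, with each barrier counted from the minimum at the reactant end of the path.

The distance to watch is the one between N9 and N4. At 2% of the stretch of the path in which the bonds change the electronic energy at B3LYP-D3(BJ)/def2-SVP in the gas phase is 14.4 kcal/mol above the minimum at the reactant end of the path, with N9-N4 at 2.44 Å (bond order 0.09).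

Next, look at the top of the climb, the saddle point between the two structures. The transition state comes at 49% of the stretch of the path in which the bonds change. The crossing costs a barrier in electronic energy above the minimum at the reactant end of the path at B3LYP-D3(BJ)/def2-SVP in the gas phase that comes to 21.1 kcal/mol. Beside it stands a barrier in electronic energy above the minimum at the reactant end of the path at ωB97M-V/def2-TZVP//B3LYP-D3(BJ)/def2-SVP in the gas phase that comes to 20.4 kcal/mol.

Where along the stretch does the new bond reach its midpoint? N9-N4 is half changed at 60% of the stretch of the path in which the bonds change. Judged by how far the bond changes have come, the transition state is early.

And the number of stages? Along the path the bonds change in one stage.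

Now look once more at the distance between N9 and N4, on the other side of the saddle point. At 76% of the stretch of the path in which the bonds change the electronic energy at B3LYP-D3(BJ)/def2-SVP in the gas phase is 16.7 kcal/mol above the minimum at the reactant end of the path, with N9-N4 at 1.68 Å (bond order 0.80).

The point at 76% of that stretch is not the path's end: its energy stands 13.8 kcal/mol above the minimum at the product end of the path. The whole step carries a reaction energy of 2.9 kcal/mol in electronic energy between the minima at the two ends of the path at B3LYP-D3(BJ)/def2-SVP in the gas phase. B3LYP-D3(BJ)/def2-SVP puts this step's reaction energy too high: on the same geometries ωB97M-V/def2-TZVP gives -2.7 kcal/mol. In electronic energy the step is therefore downhill, not uphill.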